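`Brc1ccc(-[c:1]2[n:8][n:6][n:5](-c3ccccc3)[n:9]2)cc1`

I have a tetrazole that gives off dinitrogen: how far does its barrier depend on the calculation, and what should I allow for on the next step of this kind?

Start with the drawing. C1 carries a phenyl ring with a bromine para to the point of attachment, and N5 carries a plain phenyl ring: `Brc1ccc(-[c:1]2[n:8][n:6][n:5](-c3ccccc3)[n:9]2)cc1>>Brc1ccc([C:1]#[N+:9][N-:5]c2ccccc2)cc1.[N:8]#[N:6]`. As drawn, from left to right, this step is a loss of dinitrogen from a 2,5-disubstituted tetrazole to a nitrile imine.

Now walk round the reactant, `Brc1ccc(-[c:1]2[n:8][n:6][n:5](-c3ccccc3)[n:9]2)cc1`. Its ring has five atoms, one carbon and four nitrogens. Setting out from C1 you pass N8, then N6, then N5, then N9, and N9 is bonded back to C1. Those two aryl groups are the ring's only substituents: N6, N8 and N9 bear nothing beyond their ring neighbours.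

Two ring bonds break, C1-N8 and N5-N6. These two cuts stand at either end of the pair N8 and N6, and that pair departs as one molecule, `[N:8]#[N:6]`, with a triple bond between N6 and N8. What stays behind is `Brc1ccc([C:1]#[N+:9][N-:5]c2ccccc2)cc1`, an open chain in place of the ring. Its new feature is a triple bond between C1 and N9, drawn with a positive formal charge on N9 and a negative formal charge on N5. C1 still bears the bromophenyl group, and N5 still bears the phenyl group. Neither aryl group has a bond that changes in this step.

Geometries from B3LYP-D3(BJ)/def2-SVP; on them electronic energies in the gas phase, barriers from the reactant at its lowest located minimum. From M06-2X/def2-TZVP to ωB97M-V/def2-TZVP this step's barrier goes from 46.1 kcal/mol to 47.8 kcal/mol: by +1.7 kcal/mol. That move has a median of +1.2 kcal/mol in its class (125 steps computed alike) and runs from +0.7 kcal/mol to +1.9 kcal/mol in eight of ten: this step lies inside that span. A next step of this class computed alike: its barrier at M06-2X/def2-TZVP plus the class's median, give or take 0.7 kcal/mol, is what to expect at ωB97M-V/def2-TZVP: it held in eight of ten or more of these steps. Held against this step: the sum, 47.3 kcal/mol, lies 0.5 kcal/mol from the barrier at ωB97M-V/def2-TZVP, 47.8 kcal/mol: inside the allowance.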